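A: We stand at the reactant end of the path, in the six-membered ring of `CC1(C)SC=CC=C1Cl`, and every bond is as drawn there. The whole change, with labels on the reacting atoms, is `C[C:5]1(C)[S:6][CH:4]=[CH:8][CH:2]=[C:7]1Cl>>C[C:5](C)=[C:7](Cl)/[CH:2]=[CH:8]\[CH:4]=[S:6]`.

B: Walk me round the ring.

A: In order, the ring atoms are S6, C4, C8, C2, C7 and C5. S6 is bonded to C4 and to C5. C5 is the saturated ring carbon and carries two methyl groups. C5 is also bonded to C7, which carries the chlorine. C2, C8 and C4 each carry one hydrogen. Two ring bonds are drawn double, C7-C2 and C8-C4.

B: And on the other side of the arrow?

A: An open chain. S6 stands at one end, bonded to C4 alone, and C5 with its two methyl groups stands at the other end. As drawn, from left to right, this step is a six-electron ring opening of a 2H-thiopyran, in which the bond from sulfur to the saturated ring carbon breaks, to an open-chain thiocarbonyl compound with a cis middle double bond.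

B: Name the changes bond by bond, as drawn.

A: S6-C5 breaks. S6-C4 rises to a double bond. C5-C7 rises to a double bond, and so does C2-C8. C7-C2 drops to a single bond, and C8-C4 drops to a single bond. The chlorine stays on C7.

B: On what footing do we count energies and bond orders?

A: Energies are given in electronic energy at B3LYP-D3(BJ)/def2-SVP in the gas phase and a barrier is counted from the minimum at the reactant end of the path, unless something else is named. By bond order is meant the Wiberg bond order in the IAO basis. The path has a single stage. Look at S6-C5. 3% into the stretch of the path in which the bonds change, the electronic energy at B3LYP-D3(BJ)/def2-SVP in the gas phase stands at 7.6 kcal/mol above the minimum at the reactant end of the path; S6-C5 is 1.99 Å long (bond order 0.88).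

B: At what point of the stretch is S6-C5 half changed?

A: S6-C5 is half changed at 47% of the stretch of the path in which the bonds change.

B: Where does the transition state lie?

A: 64% of that stretch lies before the transition state. The climb to it comes to a barrier of 24.3 kcal/mol at B3LYP-D3(BJ)/def2-SVP in the gas phase, in electronic energy, above the minimum at the reactant end of the path. Beside that barrier stands a barrier of 32.4 kcal/mol at ωB97M-V/def2-TZVP//B3LYP-D3(BJ)/def2-SVP in the gas phase, in electronic energy, above the minimum at the reactant end of the path.

B: How far has the breaking bond come at the transition state?

A: Early or late is judged here by the bond order: the breaking bond has come 73% of its way at the transition state (early under 40%, late over 60%), which makes it late; the place on the way, in per cent of the stretch, is a second measure.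

B: Where does S6-C5 stand past the transition state?

A: 75% into the stretch of the path in which the bonds change, the electronic energy at B3LYP-D3(BJ)/def2-SVP in the gas phase stands at 24.0 kcal/mol above the minimum at the reactant end of the path; S6-C5 is 2.77 Å long (bond order 0.18). At 75% of that stretch the path is not yet at its end: the energy there lies 4.6 kcal/mol above the minimum at the product end of the path. The calculation gives a 19.4 kcal/mol reaction energy at B3LYP-D3(BJ)/def2-SVP in the gas phase, in electronic energy, between the minima at the two ends of the path.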